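`C[N:5]=[C:4]=N.C[CH:8]=[O:6]`

Student: What does it do to the barrier if the hydrogen on N5 of the carbodiimide is swapped for a methyl group?

Tutor: Start with the drawn structures. In the methyl member the reaction is `C[N:5]=[C:4]=N.C[CH:8]=[O:6]>>[H]/N=[C:4]1\[O:6][CH:8](C)[N:5]1C`, in the hydrogen member it is `C[CH:8]=[O:6].N=[C:4]=[NH:5]>>[H]/N=[C:4]1\[O:6][CH:8](C)[NH:5]1`. The aldehyde `C[CH:8]=[O:6]` stays as it is in both. Two bonds form, N5-C8 and C4-O6, and the reacting atoms make a ring of four atoms. The varied group sits directly on N5, an atom that gains a bond. C8, its new neighbour, carries the methyl group of the aldehyde. C4 is the middle carbon of the cumulene and keeps its second nitrogen outside the ring as an imine.

Now the view from the structures alone. The forecaster pictured N5 as the atom that attacks C8. It reasoned that a methyl group on N5 would put additional electron density there, and that this would help the start of the new bond to C8. The forecaster thought that the methyl group would also steady any positive charge growing on N5. Against this, it expected some cost from two methyl groups on neighbouring ring atoms, and it expected C4 to be slightly poorer at accepting the oxygen. The forecaster judged that counting from the complex would mute the effect. On balance it expected the methyl member to have the lower barrier, by a small margin.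

A word on conventions: unless something else is named, an energy here is an electronic energy at ωB97M-V/def2-TZVP on geometries from B3LYP-D3(BJ)/def2-SVP in the gas phase, and a barrier is counted from the complex of the two partners. On the direction, the blind forecast that the methyl member would have the lower barrier holds: the barrier in electronic energy above the complex of the two partners at ωB97M-V/def2-TZVP//B3LYP-D3(BJ)/def2-SVP in the gas phase for the methyl member, 35.1 kcal/mol, is lower than that for the hydrogen member, 38.9 kcal/mol. As a single difference, the barrier in electronic energy above the complex of the two partners at ωB97M-V/def2-TZVP//B3LYP-D3(BJ)/def2-SVP in the gas phase of the methyl member lies 3.8 kcal/mol below that of the hydrogen member. For the size of that difference, the blind forecast of 1.5 kcal/mol for the gap by which the methyl member would lie below the other, both barriers taken in electronic energy above the complex of the two partners at ωB97M-V/def2-TZVP//B3LYP-D3(BJ)/def2-SVP in the gas phase, came out 2.3 kcal/mol too small.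

Next, look at each transition state. Before any charge is quoted, note that by bond order is meant the Wiberg bond order in the IAO basis, by charge the IAO charge, at B3LYP-D3(BJ)/def2-SVP. The group stands on N5. That atom's bond to C8 is the one to ask about: at the transition state of the methyl member, N5-C8 is further along than C4-O6. How evenly do the bonds change? The optimised structures answer that the synchronicity at the transition state of the hydrogen member, 0.61, is larger than that at the transition state of the methyl member, 0.50. Along the path, the transition state is early in both members. Turning to the charges, on the substituted atom itself the charge on N5 at the transition state of the methyl member, -0.22 e, is more positive than that at the transition state of the hydrogen member, -0.41 e. At the oxygen, the charge on O6 at the transition state of the methyl member, -0.62 e, is more negative than that at the transition state of the hydrogen member, -0.59 e. For the rest, the two members are about the same in the mean share of their change in bond order that the two forming bonds have made, the charge on C8 and the charge on C4, all at the transition state. What remains is where the step ends: the reaction energy in electronic energy between the minima at the two ends of the path at ωB97M-V/def2-TZVP//B3LYP-D3(BJ)/def2-SVP in the gas phase for the methyl member, -11.3 kcal/mol, is lower than that for the hydrogen member, -6.9 kcal/mol.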